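In `O=C/[CH:1]=[CH:9]/[CH:5]=[CH:6]/CCC[CH:3]=[CH2:8]>>O=C[C@H:1]1[CH2:8][C@H:3]2CCC[C@H:6]2[CH:5]=[CH:9]1` two bonds have to be made, C6-C3 and C1-C8, and no bond has to be broken outright. C3-C8 drops to a single bond, C9-C1 drops to a single bond, C6-C5 drops to a single bond, and C5-C9 rises to a double bond. The product as drawn has a five-membered ring fused to a six-membered ring, and the six-membered ring carries the carbonyl group. As drawn, from left to right, this step is an intramolecular Diels-Alder reaction.

The saddle point and the minima on both sides were optimised at B3LYP-D3(BJ)/def2-SVP, and every other level in this discussion is a single point on those geometries. The optimised saddle point is cis at the ring fusion and s-trans, with the oxygen of the carbonyl group on C1 on the side of its bond to C1 away from the double bond C9-C1. How high is the barrier to this step, level by level, and how far does each value stand from the one at the level of the geometry? The discussion is confined to this one saddle point.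

The level is B3LYP-D3(BJ)/def2-SVP in the gas phase, the energies are given in electronic energy and a barrier is counted from the reactant at its lowest located minimum, unless something else is named. The optimised structures carry a barrier of 22.6 kcal/mol at B3LYP-D3(BJ)/def2-SVP in the gas phase, in electronic energy, above the reactant at its lowest located minimum. The first single point returns a barrier of 28.7 kcal/mol at B3LYP/6-31G(d)//B3LYP-D3(BJ)/def2-SVP in the gas phase, in electronic energy, above the reactant at its lowest located minimum. The next one brings a barrier of 26.5 kcal/mol at M06-2X/def2-TZVP//B3LYP-D3(BJ)/def2-SVP in the gas phase, in electronic energy, above the reactant at its lowest located minimum. Two remaining levels share a functional and differ in basis set. One of them has a barrier of 27.6 kcal/mol at ωB97X-D/6-311+G(d,p)//B3LYP-D3(BJ)/def2-SVP in the gas phase, in electronic energy, above the reactant at its lowest located minimum. The other has a barrier of 28.6 kcal/mol at ωB97X-D/def2-TZVP//B3LYP-D3(BJ)/def2-SVP in the gas phase, in electronic energy, above the reactant at its lowest located minimum.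

Now the energy between the two ends of the step. The level of the geometry yields a reaction energy of -28.1 kcal/mol at B3LYP-D3(BJ)/def2-SVP in the gas phase, in electronic energy, between the reactant and the product, each at its lowest located minimum. The first single point gives a reaction energy of -22.8 kcal/mol at B3LYP/6-31G(d)//B3LYP-D3(BJ)/def2-SVP in the gas phase, in electronic energy, between the reactant and the product, each at its lowest located minimum. The next one comes to a reaction energy of -29.5 kcal/mol at M06-2X/def2-TZVP//B3LYP-D3(BJ)/def2-SVP in the gas phase, in electronic energy, between the reactant and the product, each at its lowest located minimum. The pair sharing a functional opens with a reaction energy of -32.5 kcal/mol at ωB97X-D/6-311+G(d,p)//B3LYP-D3(BJ)/def2-SVP in the gas phase, in electronic energy, between the reactant and the product, each at its lowest located minimum. Its second member stands at a reaction energy of -31.3 kcal/mol at ωB97X-D/def2-TZVP//B3LYP-D3(BJ)/def2-SVP in the gas phase, in electronic energy, between the reactant and the product, each at its lowest located minimum.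

What separates each barrier from the one at the level of the geometry? Taking the levels in the same order, going from B3LYP-D3(BJ)/def2-SVP to B3LYP/6-31G(d)//B3LYP-D3(BJ)/def2-SVP, in electronic energy in the gas phase, raises the barrier, counted from the reactant at its lowest located minimum, by 6.1 kcal/mol. For the next single point, going from B3LYP-D3(BJ)/def2-SVP to M06-2X/def2-TZVP//B3LYP-D3(BJ)/def2-SVP, in electronic energy in the gas phase, raises the barrier, counted from the reactant at its lowest located minimum, by 3.9 kcal/mol. Within the pair, the first shift is this: going from B3LYP-D3(BJ)/def2-SVP to ωB97X-D/6-311+G(d,p)//B3LYP-D3(BJ)/def2-SVP, in electronic energy in the gas phase, raises the barrier, counted from the reactant at its lowest located minimum, by 5.0 kcal/mol. The second basis set completes the series, where going from B3LYP-D3(BJ)/def2-SVP to ωB97X-D/def2-TZVP//B3LYP-D3(BJ)/def2-SVP, in electronic energy in the gas phase, raises the barrier, counted from the reactant at its lowest located minimum, by 6.0 kcal/mol.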